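Look at the drawing. `C[N-:7][N+:9]#[C:1]c1ccccc1.C[C:3]#[C:6]CO>>C[n:7]1[n:9][c:1](-c2ccccc2)[c:3](C)[c:6]1CO` is the hydroxymethyl member. The phenyl group sits on C1, a methyl group sits on N7, and N9 stands between C1 and N7. On the alkyne `C[C:3]#[C:6]CO`, C3 carries a methyl group and C6 carries the hydroxymethyl group. The second member is `C[N-:7][N+:9]#[C:1]c1ccccc1.CO[C:6]#[C:3]C>>CO[c:6]1[n:7](C)[n:9][c:1](-c2ccccc2)[c:3]1C`. Its alkyne `C[C:3]#[C:6]OC` keeps the methyl group on C3, and the methoxy group now stands on C6. That is the one change. In both members C1-C3 forms and N7-C6 forms in the same step. The product in each case is a five-membered ring holding both nitrogens. The group that varies sits on C6, an atom that gains a bond. In the methoxy member an oxygen is bonded straight to C6, and in the hydroxymethyl member one carbon stands between that oxygen and C6.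

Before any energy, the forecaster reasoned from the structures alone. The forecaster thought the hydroxymethyl alkyne would be only mildly electron-rich and almost unpolarized. The forecaster reasoned that the lone pair on the methoxy oxygen would raise the filled orbital of the alkyne and would polarize the triple bond. It expected C3 to become electron-rich and C6 electron-poor. The forecaster reasoned that this pattern would suit the other partner, with electron-poor C1 bonding to C3 and electron-rich N7 bonding to C6. The forecaster concluded that the methoxy member would have the lower barrier, and it guessed the size of the gap as well.

For the energies, what follows is electronic energy at ωB97M-V/def2-TZVP on geometries from B3LYP-D3(BJ)/def2-SVP in the gas phase, with each barrier counted from the complex of the two partners, wherever nothing else is named. The blind forecast that the methoxy member would have the lower barrier holds: the barrier in electronic energy above the complex of the two partners at ωB97M-V/def2-TZVP//B3LYP-D3(BJ)/def2-SVP in the gas phase for the methoxy member, 13.6 kcal/mol, is lower than that for the hydroxymethyl member, 16.0 kcal/mol. In the calculation, the barrier in electronic energy above the complex of the two partners at ωB97M-V/def2-TZVP//B3LYP-D3(BJ)/def2-SVP in the gas phase of the methoxy member lies 2.4 kcal/mol below that of the hydroxymethyl member. On the size of that difference, the blind forecast of 3.0 kcal/mol for the gap by which the methoxy member would lie below the other, both barriers taken in electronic energy above the complex of the two partners at ωB97M-V/def2-TZVP//B3LYP-D3(BJ)/def2-SVP in the gas phase, came out 0.6 kcal/mol too large, which counts as a hit.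

Now the two transition states, where by bond order is meant the Wiberg bond order in the IAO basis, by charge the IAO charge, at B3LYP-D3(BJ)/def2-SVP. Set the bond that closes on C6, N7-C6, beside C1-C3 in each member. At the transition state of the methoxy member, N7-C6 and C1-C3 are about equally far along. At the transition state of the hydroxymethyl member, C1-C3 and N7-C6 are about equally far along. On how evenly the two bonds change, the synchronicity at the transition state of the methoxy member, 1.00, is larger than that at the transition state of the hydroxymethyl member, 0.91. The transition state is early in both members. The two members are about the same in the mean share of their change in bond order that the two forming bonds have made and the charge on N7, all at the transition state. At the product end of the path, the reaction energy in electronic energy between the minima at the two ends of the path at ωB97M-V/def2-TZVP//B3LYP-D3(BJ)/def2-SVP in the gas phase for the methoxy member, -113.6 kcal/mol, is lower than that for the hydroxymethyl member, -101.3 kcal/mol.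

The two carbons of the old triple bond come next. On the changed atom, the charge on C6 at the transition state of the hydroxymethyl member, -0.07 e, is more negative than that at the transition state of the methoxy member, 0.12 e. At its neighbour, the charge on C3 at the transition state of the methoxy member, -0.15 e, is more negative than that at the transition state of the hydroxymethyl member, -0.07 e.

Does the charge on C3 go along with the barrier here?

In this pair the lower barrier in electronic energy above the complex of the two partners at ωB97M-V/def2-TZVP//B3LYP-D3(BJ)/def2-SVP in the gas phase goes with the more negative charge on C3 at the transition state.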